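A: On the ring of `COC(=O)C[C:4]1=[C:1](C)[CH2:8]S[CH2:5]1` the sulfur is bound to C5 and C8, and each of these carbons carries two hydrogens. C1 is bonded to C8 and bears a methyl group, and C4 is bonded to C5 and bears a methylene linked to the ester group.

B: And the change as drawn?

A: The whole step runs `COC(=O)C[C:4]1=[C:1](C)[CH2:8]S[CH2:5]1>>COC(=O)C[c:4]1[c:1](C)[cH:8]s[cH:5]1.[H][H]`. The C5-H5 and H8-C8 bonds break and the H8-H5 bond forms. C8-C1 and C4-C5 gain double-bond character while C1-C4 drops to a single bond.

A: As drawn, from left to right, this step is a loss of dihydrogen from a five-membered ring (a 1,4-elimination across the ring).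

B: Going by the structures alone, how hard should the climb be?

A: The forecaster reasoned that two strong bonds from carbon to hydrogen would have to break in one transition state while the new bond between the hydrogens would only begin to form. The forecaster judged that the methyl group and the ester-bearing methylene would stand too remote from C5 and C8 to help that transition state.

B: And the far end of the step?

A: The forecaster reasoned that the new thiophene ring would bring moderate stabilisation. It expected that trading two such bonds for one between the hydrogens and a carbon-carbon pi bond would leave the products above the reactant.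

B: Then the calculation. On what footing?

A: What follows is electronic energy at ωB97M-V/def2-TZVP on geometries from B3LYP-D3(BJ)/def2-SVP in the gas phase, with each barrier counted from the reactant at its lowest located minimum, wherever nothing else is named. The calculation finds a barrier of 63.9 kcal/mol above the reactant at its lowest located minimum, in electronic energy at ωB97M-V/def2-TZVP//B3LYP-D3(BJ)/def2-SVP in the gas phase. The blind forecast of 54.0 kcal/mol for the barrier in electronic energy above the reactant at its lowest located minimum at ωB97M-V/def2-TZVP//B3LYP-D3(BJ)/def2-SVP in the gas phase turned out 9.9 kcal/mol too low.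

B: What comes next?

A: Zero-point energy is the vibrational energy that a molecule keeps even in its lowest state. Including it gives a barrier of 59.1 kcal/mol above the reactant at its lowest located minimum, in electronic energy with zero-point energy at ωB97M-V/def2-TZVP//B3LYP-D3(BJ)/def2-SVP in the gas phase.

B: Then enthalpy?

A: Next comes a barrier of 58.7 kcal/mol above the reactant at its lowest located minimum, in enthalpy at ωB97M-V/def2-TZVP//B3LYP-D3(BJ)/def2-SVP in the gas phase.

B: Free energy?

A: That step gives a barrier of 59.5 kcal/mol above the reactant at its lowest located minimum, in free energy (harmonic, 1 atm) at ωB97M-V/def2-TZVP//B3LYP-D3(BJ)/def2-SVP in the gas phase.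

B: And the low modes?

A: Their treatment gives a barrier of 59.5 kcal/mol above the reactant at its lowest located minimum, in free energy (low modes after Grimme, 1 atm) at ωB97M-V/def2-TZVP//B3LYP-D3(BJ)/def2-SVP in the gas phase.

B: The standard state?

A: Beside those stand a barrier of 59.5 kcal/mol above the reactant at its lowest located minimum, in free energy (harmonic, 1 M) at ωB97M-V/def2-TZVP//B3LYP-D3(BJ)/def2-SVP in the gas phase and a barrier of 59.5 kcal/mol above the reactant at its lowest located minimum, in free energy (low modes after Grimme, 1 M) at ωB97M-V/def2-TZVP//B3LYP-D3(BJ)/def2-SVP in the gas phase.

B: Now the level of theory.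

A: Level after level on the same structures (the saddle point and the minima on both sides, from B3LYP-D3(BJ)/def2-SVP), the barrier in electronic energy above the reactant at its lowest located minimum in the gas phase reads 61.0 kcal/mol at B3LYP-D3(BJ)/def2-SVP, 67.0 kcal/mol at B3LYP/6-31G(d), 65.2 kcal/mol at M06-2X/def2-TZVP and 63.9 kcal/mol at ωB97M-V/def2-TZVP.

B: Against the geometry's own level?

A: Set against B3LYP-D3(BJ)/def2-SVP, B3LYP/6-31G(d)//B3LYP-D3(BJ)/def2-SVP raises the barrier, counted from the reactant at its lowest located minimum, by 6.0 kcal/mol; both barriers are in electronic energy in the gas phase. In the same comparison, set against B3LYP-D3(BJ)/def2-SVP, M06-2X/def2-TZVP//B3LYP-D3(BJ)/def2-SVP raises the barrier, counted from the reactant at its lowest located minimum, by 4.2 kcal/mol; both barriers are in electronic energy in the gas phase.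

B: Where does the step lead?

A: The path ends with a reaction energy of 15.3 kcal/mol between the minima at the two ends of the path, in electronic energy at ωB97M-V/def2-TZVP//B3LYP-D3(BJ)/def2-SVP in the gas phase. A second figure is a reaction energy of 14.9 kcal/mol between the minima at the two ends of the path, in electronic energy at B3LYP-D3(BJ)/def2-SVP in the gas phase. A third figure is a reaction energy of 16.6 kcal/mol between the separate, relaxed molecules of the two sides, in electronic energy at ωB97M-V/def2-TZVP//B3LYP-D3(BJ)/def2-SVP in the gas phase. The blind forecast of 10.0 kcal/mol for the reaction energy in electronic energy between the separate, relaxed molecules of the two sides at ωB97M-V/def2-TZVP//B3LYP-D3(BJ)/def2-SVP in the gas phase turned out 6.6 kcal/mol too low.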